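As drawn, the diene `[CH2:9]=[CH:8]/[CH:5]=[CH:4]/C` carries a methyl group on C4, while its other terminus, C9, is an unsubstituted methylene end. In the partner `[CH2:3]=[CH:7]C(=O)OCC#N` the alkene carbon C7 bears the ester group, whose alkoxy oxygen is bound to a methylene carrying a cyano group; C3 is again a plain methylene end. Two bonds form, C9-C3 and C4-C7, and the product `C[C@@H:4]1[CH:5]=[CH:8][CH2:9][CH2:3][C@@H:7]1C(=O)OCC#N` is a six-membered ring in which the methyl-bearing carbon and the ester-bearing carbon are neighbours. C8-C5 rises to a double bond, whereas C9-C8, C5-C4 and C3-C7 each drop to a single bond. At the transition state the reacting atoms form a ring of six atoms, of endo shape, with the ester carbonyl group s-cis to the reacting C3-C7 double bond.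

The forecaster reasoned that the ester would pull electrons from the alkene, and that the cyanomethyl group would sharpen this pull. It reasoned that the methyl group should make the diene a better donor, which should ease the approach. Against this, the forecaster argued that the methyl group next to one new bond would cost something, and that both partners would have to be deformed toward the ring. For the reaction energy the forecaster thought that the exchange of two pi bonds for two sigma bonds should release a great deal of energy, and that the lost conjugation of the ester would adjust this only slightly.

For every energy below, the level is ωB97M-V/def2-TZVP//B3LYP-D3(BJ)/def2-SVP in the gas phase and the energies are given in electronic energy, unless something else is named; a barrier is counted from the separated molecules. The saddle point then corresponds to a barrier in electronic energy above the separated molecules at ωB97M-V/def2-TZVP//B3LYP-D3(BJ)/def2-SVP in the gas phase that comes to 13.1 kcal/mol. On the height of the step, the blind forecast of 18.0 kcal/mol for the barrier in electronic energy above the separated molecules at ωB97M-V/def2-TZVP//B3LYP-D3(BJ)/def2-SVP in the gas phase lies 4.9 kcal/mol over the calculated value. Across the whole step the calculation yields a reaction energy in electronic energy between the separate, relaxed molecules of the two sides at ωB97M-V/def2-TZVP//B3LYP-D3(BJ)/def2-SVP in the gas phase that comes to -45.2 kcal/mol. The blind forecast of -40.0 kcal/mol for the reaction energy in electronic energy between the separate, relaxed molecules of the two sides at ωB97M-V/def2-TZVP//B3LYP-D3(BJ)/def2-SVP in the gas phase lies 5.2 kcal/mol over the calculated value.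

The same saddle point carries other numbers once the kind of energy is changed. With vibrational corrections, going from electronic energy to electronic energy with zero-point energy at B3LYP-D3(BJ)/def2-SVP in the gas phase raises the barrier, counted from the separated molecules, by 2.2 kcal/mol. Going from electronic energy to enthalpy at B3LYP-D3(BJ)/def2-SVP in the gas phase raises the barrier, counted from the separated molecules, by 1.2 kcal/mol. The thermal treatment taken to its end leads to a barrier in free energy (harmonic, 1 atm) above the separated molecules at ωB97M-V/def2-TZVP//B3LYP-D3(BJ)/def2-SVP in the gas phase that comes to 29.4 kcal/mol. In the treatment of low modes after Grimme, the entropy of each vibration is placed between that of a harmonic oscillator and that of a free rotor, nearer the rotor the softer the vibration, while zero-point energy and enthalpy remain harmonic. Applied to this step, it produces a barrier in free energy (low modes after Grimme, 1 atm) above the separated molecules at ωB97M-V/def2-TZVP//B3LYP-D3(BJ)/def2-SVP in the gas phase that comes to 29.6 kcal/mol. A change of standard state results in a barrier in free energy (low modes after Grimme, 1 M) above the separated molecules at ωB97M-V/def2-TZVP//B3LYP-D3(BJ)/def2-SVP in the gas phase that comes to 27.7 kcal/mol.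

The remaining choice is the starting point of the count. Taking the complex as the zero, one obtains a barrier in electronic energy above the complex of the two partners at ωB97M-V/def2-TZVP//B3LYP-D3(BJ)/def2-SVP in the gas phase that comes to 16.3 kcal/mol, and in free energy a barrier in free energy (harmonic, 1 atm) above the complex of the two partners at ωB97M-V/def2-TZVP//B3LYP-D3(BJ)/def2-SVP in the gas phase that comes to 20.0 kcal/mol. On the geometry level itself, counted from the complex of the two partners the barrier in electronic energy at B3LYP-D3(BJ)/def2-SVP in the gas phase is 5.8 kcal/mol higher than counted from the separated molecules. One caution: in a basis of this size each partner borrows the other's basis functions once the two are close, which lowers the complex and the transition state by a few kcal/mol against the separated molecules (basis-set superposition).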